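Let us begin with what the forecaster has in front of it: the structures, the bonds that change, the level and the medium, and not one number from the calculation. No energy is visible to it, and no distance. We write the step on the board: `Cc1cc(=O)c(O)c(C[N@H+:10](C2CCCC2)[C@:4](Oc2ccccc2)(OC(C)(C)C)[O-:2])n1C.c1c[c:5](=[O:11])[nH:8]cc1>>CC(C)(O[C@@:4](Oc1ccccc1)([N:10](Cc1n(c(C)cc(=O)c1O)C)C1CCCC1)[OH:2])C.[n:8]1cccc[c:5]1[OH:11]`. The drawing shows a proton relay by way of 2-pyridone that turns a zwitterionic tetrahedral adduct into the neutral one.

Let us read the left side. In the substrate, C4 carries O2, a phenoxy oxygen, a tert-butoxy oxygen and N10. N10 carries H10 and a formal plus charge, and O2 carries a formal minus charge. In the pyridone, a six-membered ring, N8 carries H8 and C5 carries O11 as a carbonyl oxygen. On the right, O2 carries the former H8 and O11 carries the former H10, and neither N8 nor N10 has a hydrogen or a charge. Two bonds form, O2-H8 and H10-O11. Two bonds break, N10-H10 and N8-H8. O11-C5 turns into a single bond.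

The forecaster reasoned that the separated charges should be very costly in the gas phase. The forecaster pictured the pyridone in a tight ring with the substrate and short contacts on both sides. Little reorganisation should then be needed. The forecaster judged the cost of turning the pyridone into its tautomer to be small beside the gain from removing the charge separation. It expected the barrier to be essentially the cost of compressing those contacts and moving the light atoms. The forecaster argued that the stronger driving force should lie in H8 moving towards O2. It expected H8 to be roughly shared at the saddle point. N8-H8 should be clearly stretched beyond its normal length. O2-H8 should be a little longer than N8-H8 because the structure should lean early.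

Now for the calculation. The neural network potential OrbMol v2 yielded both energies and geometries. Gas-phase electronic energy is meant, counted from the starting minimum; at the reactant end the molecules lie together as a single complex. How high is the saddle point? The calculation gives a barrier that comes to 7.7 kcal/mol. The blind forecast of 3.0 kcal/mol for the barrier lay 4.7 kcal/mol too low. Only one starting arrangement and conformer of the partners was followed.

How far has each bond changed? GFN2-xTB yielded the bond orders, of Wiberg's kind. Take H10. The optimised structures have N10-H10 at 1.04 Å at the start of the path and N10-H10 at 1.39 Å at the transition state. On the oxygen of the pyridone we read H10-O11 at 1.15 Å at the saddle point and H10-O11 at 0.99 Å at the path's product end. In bond orders we write down N10-H10 with a bond order of 0.32 in the transition state and H10-O11 with a bond order of 0.53. The carbon-oxygen bonds on our list come next, with C4-O2 with a bond order of 1.17 and O11-C5 with a bond order of 1.31.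

And what of H8? We note N8-H8 with a bond order of 0.56 and O2-H8 with a bond order of 0.32. On the pyridone nitrogen we have N8-H8 measuring 1.04 Å at the reactant end of the path and N8-H8 at 1.18 Å in the transition structure. The forecast of 1.20 Å for N8-H8 turned out 0.02 Å too long. Set against the other breaking bond, N8-H8 at the saddle point, 1.18 Å, is shorter than N10-H10, 1.39 Å. On the substrate oxygen we have O2-H8 measuring 1.00 Å at the product end and O2-H8 at 1.31 Å in the transition state. The guess of 1.32 Å for O2-H8 turned out 0.01 Å too long. The potential was built to copy ωB97M-V in def2-TZVPD. To agree with DFT on similar steps, the energy of the saddle point was lowered by three tenths of a kcal/mol. The electronic energies include no zero-point energy, and a hydrogen moves in this step.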